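The forecaster in this case worked from the drawn structures and from a list of the bonds that change. It saw none of the energies and none of the lengths of the calculation. The reaction as drawn is `n1c(-c2ccccc2)nc([NH:8][CH:4][C@H](CC)C)c2cc(Br)ccc21.O(C)C([CH:6]=[CH2:2])=O>>[CH2:2]([CH:6]C(OC)=O)[C@H:4]([C@@H](C)CC)[NH:8]c1nc(-c2ccccc2)nc2c1cc(cc2)Br`. In the substrate, C4 is a carbon radical that bears a sec-butyl group, and N8 joins it to a fused ring system carrying a phenyl group and a bromine atom. In the methyl acrylate, C2 is the unsubstituted methylene end of the alkene and C6 carries the ester group. C4-C2 forms, C2-C6 falls to a single bond, and the product shows the unpaired electron on C6. The drawing shows an attack of a carbon radical on an alkene bearing an acceptor group.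

The forecaster reasoned that the nitrogen lone pair would donate into the singly occupied orbital at C4. That donation should make the radical nucleophilic and suit an acrylate partner. It also thought that the electron-poor ring would share the same lone pair, and it expected a weaker polar push as a result. The branched group should add to the barrier as C4 pyramidalises. The forecaster argued that binding between the partners would be partly given up at the transition state, and it concluded that this loss would add to the barrier as well. The forecaster judged that the transition state would be fairly early. It reasoned that the stabilised radical would shift it slightly later than for simple alkyl radicals.

For what comes next, the measure is gas-phase electronic energy, from the two partners' complex. Both energies and geometries stem from the neural network potential OrbMol v2.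

The alkene bond comes up for inspection here: the optimised structures have C2-C6 measuring 1.33 Å at the path's start, a C2-C6 distance of 1.36 Å at the saddle and a C2-C6 distance of 1.48 Å at the product end of the path. C4-N8 is drawn as a single bond on both sides of the arrow. Computed, the structures show C4-N8 at 1.37 Å at the path's reactant end, a C4-N8 distance of 1.38 Å in the transition state and a C4-N8 distance of 1.45 Å at the product end of the path.

Turning to the energies, this step has a reaction energy that comes to -14.4 kcal/mol from the first minimum to the last. The calculation places a 9.4 kcal/mol barrier on this step. The blind forecast of 9.0 kcal/mol for the barrier lay 0.4 kcal/mol too low. The barrier starts from a single conformer and arrangement of the partners, and a lower one may exist.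

Now the new bond: the optimised structures have C4-C2 measuring 1.56 Å at the product end of the path and a C4-C2 distance of 2.26 Å in the transition structure. The guess of 2.28 Å for C4-C2 was 0.02 Å too long. The potential mimics ωB97M-V/def2-TZVPD.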